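Four bonds are at stake in `FC(F)[c:7]1nc[cH:1][n:3][n:8]1.Brc1ccc(C[C:6]#[CH:9])cc1>>FC(F)[c:7]1nc[cH:1][c:6](Cc2ccc(Br)cc2)[cH:9]1.[N:3]#[N:8]`: C7-C9 and C1-C6 form, C7-N8 and N3-C1 break. The six-membered ring of `FC(F)[c:7]1nc[cH:1][n:3][n:8]1` holds three nitrogen atoms. N3 and N8 are neighbours, with N3 bonded to C1 and N8 bonded to C7, and C7 carries the difluoromethyl group. C1 and C7 stand opposite each other in that ring. In `[CH:9]#[C:6]Cc1ccc(Br)cc1`, C9 is the alkyne end with the hydrogen, and C6 bears the methylene group joined to the bromophenyl ring. The new ring keeps C1, C7 and the two atoms that join them on the other side, and it takes in C6 and C9 in place of N3 and N8, which leave as dinitrogen.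

Two questions are open. Do these changes belong to a single kinetic step, or does the path come to rest at an adduct that still holds N3 and N8? And how high is the saddle point that has to be crossed?

The step drawn here, read from left to right, is a Diels-Alder reaction of a triazine or pyridazine with an alkyne in which dinitrogen leaves in the same kinetic step. From the saddle point the path followed at this level leads down to the aromatic ring and dinitrogen; at the bicyclic adduct's geometry, far below the saddle point, it crosses a nearly flat shelf, falling only a little, without stopping at a minimum: on this path cycloaddition and loss of dinitrogen are one step.

The height of that saddle point needs a convention: unless the sentence names something else, read every energy as electronic energy at ωB97M-V/def2-TZVP on geometries from B3LYP-D3(BJ)/def2-SVP in the gas phase and every barrier as measured from the separated molecules. For this step the calculation finds a barrier that comes to 19.3 kcal/mol in electronic energy above the separated molecules at ωB97M-V/def2-TZVP//B3LYP-D3(BJ)/def2-SVP in the gas phase.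

What happens to this value once vibrations are counted? With zero-point energy included, the step has a barrier that comes to 20.1 kcal/mol in electronic energy with zero-point energy above the separated molecules at ωB97M-V/def2-TZVP//B3LYP-D3(BJ)/def2-SVP in the gas phase. Enthalpy comes next, with a barrier that comes to 19.5 kcal/mol in enthalpy above the separated molecules at ωB97M-V/def2-TZVP//B3LYP-D3(BJ)/def2-SVP in the gas phase.

And free energy, the next kind along? Treating all modes as harmonic, the calculation arrives at a barrier that comes to 34.2 kcal/mol in free energy (harmonic, 1 atm) above the separated molecules at ωB97M-V/def2-TZVP//B3LYP-D3(BJ)/def2-SVP in the gas phase.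

How do the soft vibrations enter? The treatment of low modes after Grimme gives each vibration an entropy between that of a harmonic oscillator and that of a free rotor, the closer to the rotor the softer the vibration, while zero-point energy and enthalpy stay harmonic. On that treatment the same saddle point carries a barrier that comes to 35.1 kcal/mol in free energy (low modes after Grimme, 1 atm) above the separated molecules at ωB97M-V/def2-TZVP//B3LYP-D3(BJ)/def2-SVP in the gas phase.

What remains is the standard state. The harmonic treatment, taken to the second standard state, brings a barrier that comes to 32.4 kcal/mol in free energy (harmonic, 1 M) above the separated molecules at ωB97M-V/def2-TZVP//B3LYP-D3(BJ)/def2-SVP in the gas phase. The treatment after Grimme, taken to that state, brings a barrier that comes to 33.2 kcal/mol in free energy (low modes after Grimme, 1 M) above the separated molecules at ωB97M-V/def2-TZVP//B3LYP-D3(BJ)/def2-SVP in the gas phase.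

Where does the step lead, once the saddle point is crossed and the pyridine ring and dinitrogen stand apart? The step has a reaction energy that comes to -99.3 kcal/mol in electronic energy between the minima at the two ends of the path at ωB97M-V/def2-TZVP//B3LYP-D3(BJ)/def2-SVP in the gas phase. The same two ends have a reaction energy that comes to -94.7 kcal/mol in electronic energy between the minima at the two ends of the path at B3LYP-D3(BJ)/def2-SVP in the gas phase.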